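Let me start with what is drawn. `CC(=O)O[C:6]1=[CH:7][C:5](=O)[C@H:4]1C#N` is a four-membered ring of C4, C5, C6 and C7. C5 carries the carbonyl oxygen. C4 carries the cyano group and one hydrogen. C6 carries the acetoxy group through its oxygen. C7 carries a single hydrogen, and it is joined to C6 by the ring double bond.

Now the bonds. The C5-C4 bond breaks and the ring opens. C5-C7 rises to a double bond, and that gives the ketene. C6-C4 rises to a double bond. C7-C6 drops to a single bond. I write the first path as `CC(=O)O[C:6]1=[CH:7][C:5](=O)[C@H:4]1C#N>>CC(=O)O/[C:6]([CH:7]=[C:5]=O)=[CH:4]/C#N`. I write the second as `CC(=O)O[C:6]1=[CH:7][C:5](=O)[C@H:4]1C#N>>CC(=O)O/[C:6]([CH:7]=[C:5]=O)=[CH:4]\C#N`.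

Both paths change the same four bonds. I place the fork in the geometry of the new alkene. In `CC(=O)O/[C:6]([CH:7]=[C:5]=O)=[CH:4]/C#N`, the E-alkene, the cyano group on C4 stands trans to the acetoxy oxygen on C6 and cis to the ketene arm. In `CC(=O)O/C(C=C=O)=C\C#N`, the Z-alkene, the cyano group stands cis to the acetoxy oxygen and trans to the ketene arm.

The forecaster reasoned that the cyano group would turn inward on the way to the E-alkene and outward on the way to the Z-alkene. The forecaster reasoned that a linear acceptor could interact favourably with the breaking C5-C4 bond on the inward turn. The forecaster expected the acetoxy oxygen on C6 to act as a donor and make that arrangement more attractive. The forecaster judged that the slender cyano group would pay little beside the thin ketene arm. The outward turn would gain no such stabilisation. The forecaster expected that the E-alkene path would have the lower barrier. The forecaster guessed a figure for the gap, and it thought that the cyano group would act as a weak acceptor.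

Energies are given in electronic energy at ωB97M-V/def2-TZVP//B3LYP-D3(BJ)/def2-SVP in the gas phase, unless something else is named, and a barrier is counted from the minimum at the reactant end of the path. On the barriers, the blind forecast that the E-alkene path would have the lower barrier does not hold: the barrier in electronic energy above the minimum at the reactant end of the path at ωB97M-V/def2-TZVP//B3LYP-D3(BJ)/def2-SVP in the gas phase on the E-alkene path, 22.1 kcal/mol, is higher than that on the Z-alkene path, 19.6 kcal/mol. As for the size of the gap, the blind forecast of 1.5 kcal/mol for the gap by which the E-alkene path would lie below the other, both barriers taken in electronic energy above the minimum at the reactant end of the path at ωB97M-V/def2-TZVP//B3LYP-D3(BJ)/def2-SVP in the gas phase, came out 4.0 kcal/mol too large.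

I set the two paths side by side now. The barrier in electronic energy above the minimum at the reactant end of the path at ωB97M-V/def2-TZVP//B3LYP-D3(BJ)/def2-SVP in the gas phase of the Z-alkene path lies 2.5 kcal/mol below that of the E-alkene path. I commit to that comparison: the Z-alkene path is favoured over the E-alkene path, of the paths computed.

Next I ask where each saddle point stands along its path. The bond orders are of Wiberg's kind, in the IAO basis and the charges are IAO charges, at B3LYP-D3(BJ)/def2-SVP. The E-alkene transition state is late, and the Z-alkene transition state is central.

What about the two carbons of the breaking bond, C5 and C4? The two paths are about the same in the charge on C5 and the charge on C4, all at the transition state.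

The two ends of the paths come next. The reaction energy in electronic energy between the minima at the two ends of the path at ωB97M-V/def2-TZVP//B3LYP-D3(BJ)/def2-SVP in the gas phase on the E-alkene path, -1.3 kcal/mol, and that on the Z-alkene path, -1.5 kcal/mol, are about the same.

Last I look at the method used for the geometries. I note an 18.9 kcal/mol barrier in electronic energy above the minimum at the reactant end of the path at B3LYP-D3(BJ)/def2-SVP in the gas phase on the E-alkene path. Beside it stands a 15.5 kcal/mol barrier in electronic energy above the minimum at the reactant end of the path at B3LYP-D3(BJ)/def2-SVP in the gas phase on the Z-alkene path.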